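`O=C(C(F)(F)F)/[CH:9]=[CH:7]/[CH:3]=[CH:2]/CCC[CH:8]=[CH2:1]`

The trifluoromethyl ketone sits on C9, which is double bonded to C7. C7 is joined to C3, and C3 is double bonded to C2. Neither C7 nor C3 carries a group other than hydrogen. From C2 a chain of three methylene groups runs to C8, and C8 is double bonded to C1, a methylene end. Drawn with its labels, the step is `O=C(C(F)(F)F)/[CH:9]=[CH:7]/[CH:3]=[CH:2]/CCC[CH:8]=[CH2:1]>>O=C(C(F)(F)F)[C@@H:9]1[CH2:1][C@H:8]2CCC[C@@H:2]2[CH:3]=[CH:7]1`.

As drawn, from left to right, this step is an intramolecular Diels-Alder reaction.

Two bonds form, C2-C8 and C9-C1. C3-C7 rises to a double bond, while C2-C3, C7-C9 and C8-C1 each drops to a single bond. The drawn product holds a five-membered ring fused to a six-membered ring that keeps one double bond.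

From these structures one would expect the ketone on C9 to lower the barrier somewhat. The forecaster reasoned that the unactivated alkene and the trans ring fusion should work the other way. It judged that the barrier would come from the balance of these effects. The forecaster thought that the chain would hold C8 near C2, so that C2-C8 would change before C9-C1. It reasoned that both bonds would form within one concerted event, so that the path would have a single stage. The forecaster concluded that the transition state would be central.

Now the path, from its reactant end. For the energies that come, barriers are counted from the minimum at the reactant end of the path; unless something else is named they are given in electronic energy, in the gas phase, at B3LYP-D3(BJ)/def2-SVP. Bond orders are Wiberg bond orders in the IAO basis.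

How far apart do C2 and C8 stand, and C9 and C1? In the calculation, at 4% of the stretch of the path in which the bonds change the electronic energy at B3LYP-D3(BJ)/def2-SVP in the gas phase is 9.2 kcal/mol above the minimum at the reactant end of the path, with C2-C8 at 2.60 Å (bond order 0.07), C9-C1 at 2.74 Å (0.06).

How high is the barrier? The calculation arrives at an 18.9 kcal/mol barrier in electronic energy above the minimum at the reactant end of the path at B3LYP-D3(BJ)/def2-SVP in the gas phase. Beside it stands a 22.9 kcal/mol barrier in electronic energy above the minimum at the reactant end of the path at ωB97M-V/def2-TZVP//B3LYP-D3(BJ)/def2-SVP in the gas phase. The blind forecast of 24.0 kcal/mol for the barrier in electronic energy above the minimum at the reactant end of the path at B3LYP-D3(BJ)/def2-SVP in the gas phase came out 5.1 kcal/mol too high.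

Where does the transition state lie? The transition state lies at 47% of the stretch of the path in which the bonds change. The blind forecast that the transition state would be central does not hold: judged by how far the bond changes have come, the transition state is early.

How many stages does the path have? The forecast that the path would run in one stage holds: the path has a single stage.

The next bonds to ask about are C2-C8 and C9-C1. C2-C8 is half changed at 52% of the stretch of the path in which the bonds change, and C9-C1 is half changed at 57% of that stretch. As for the sequence, the blind forecast that C2-C8 would change before C9-C1 along the path stays open: the calculation does not settle it.

How do C2 and C8, and C9 and C1, stand just past the saddle point? Along the computed path, at 51% of the stretch of the path in which the bonds change the electronic energy at B3LYP-D3(BJ)/def2-SVP in the gas phase is 18.6 kcal/mol above the minimum at the reactant end of the path, with C2-C8 at 2.08 Å (bond order 0.48), C9-C1 at 2.27 Å (0.40).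

At 51% of that stretch the path is not yet at its end: the energy there lies 46.7 kcal/mol above the minimum at the product end of the path. The step as a whole comes with a reaction energy in electronic energy between the minima at the two ends of the path at B3LYP-D3(BJ)/def2-SVP in the gas phase that comes to -28.1 kcal/mol.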